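Let's begin at the reactant end of the path, where you have two separate molecules and every bond is the one drawn. Here is the whole step, with the reacting atoms labelled: `N#Cc1ccc([N:8]=[N+:4]=[N-:3])cc1.C1CC1[C:7]#[CH:9]>>N#Cc1ccc(-[n:8]2[n:4][n:3][c:7](C3CC3)[cH:9]2)cc1`. The step drawn here, read from left to right, is a 1,3-dipolar cycloaddition of an azide to an alkyne.

Read the left side with me, atom by atom. The azide is a chain of three nitrogens, N8, N4 and N3, and it carries formal charges: a positive one on N4, a negative one on N3. N8 is the nitrogen attached to the benzene ring, and that ring carries a cyano group in the para position. The second molecule is a terminal alkyne. A triple bond joins C7 and C9; C7 carries the cyclopropyl group, a three-membered ring, and C9 carries the hydrogen.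

Now read the right side. The product holds a five-membered ring made of three nitrogens and two carbons, with the benzene ring still attached at N8 and the cyclopropyl group still attached at C7. Count the atoms on both sides and you find that nothing is lost: every atom of the two molecules stands in the product. Two bonds form, N8-C9 and N3-C7. Trace the ring and you go from N8 through N4 to N3, across to C7, on to C9 and back to N8. Those two new bonds are what you follow along the path, so keep their labels in mind.

Two conventions come in here, and you need both from now on. Unless something else is named, an energy here is an electronic energy at B3LYP-D3(BJ)/def2-SVP in the gas phase and a barrier is counted from the complex of the two partners. By bond order is meant the Wiberg bond order in the IAO basis.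

Take N8-C9 and N3-C7 on the climb: once 26% of the stretch of the path in which the bonds change lies behind, the electronic energy at B3LYP-D3(BJ)/def2-SVP in the gas phase has come to 19.9 kcal/mol above the complex of the two partners; N8-C9 measures 2.29 Å (bond order 0.20), N3-C7 measures 2.22 Å (0.24).

Where does the transition state lie? The transition state lies at 32% of the stretch of the path in which the bonds change. How high does it stand? The calculation finds a barrier of 20.2 kcal/mol above the complex of the two partners, in electronic energy at B3LYP-D3(BJ)/def2-SVP in the gas phase. Beside that number stands a barrier of 24.9 kcal/mol above the complex of the two partners, in electronic energy at ωB97M-V/def2-TZVP//B3LYP-D3(BJ)/def2-SVP in the gas phase.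

How far have the forming bonds come at that point? At the transition state the two forming bonds stand, on average, at 22% of their change in bond order; under 40% counts as early and over 60% as late, so it is early; the per cent of the stretch measures something else, the place on the way. The path has a single stage.

What do N3-C7 and N8-C9 look like near the close of the stretch? Once 97% of the stretch of the path in which the bonds change lies behind, the electronic energy at B3LYP-D3(BJ)/def2-SVP in the gas phase has come to 37.4 kcal/mol below the complex of the two partners; N8-C9 measures 1.52 Å (bond order 1.12), N3-C7 measures 1.41 Å (1.22).

The path goes on beyond the point at 97% of that stretch: the energy there is still 26.3 kcal/mol above the minimum at the product end of the path. The whole step carries a reaction energy that comes to -63.7 kcal/mol between the minima at the two ends of the path, in electronic energy at B3LYP-D3(BJ)/def2-SVP in the gas phase.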